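`COC(OC)[C:6]#[N+:5][N-:4][C:1](C)=[C:3](C)[CH3:10]`

I start with the atoms at the two ends. C6 carries one carbon with two methoxy groups on it, and C6 itself has no hydrogen. C6 is triple bonded to N5, which bears the positive charge. N4 bears the negative charge and is joined to C1. C1 carries a methyl group and is double bonded to C3. C3 carries a methyl group of its own and the methyl carbon C10, and H10 sits on C10.

Now I write the change down: `COC(OC)[C:6]#[N+:5][N-:4][C:1](C)=[C:3](C)[CH3:10]>>COC(OC)/[CH:6]=[N:5]/[N:4]=[C:1](/C)[C:3](C)=[CH2:10]`.

I go through it bond by bond. H10-C6 forms. H10-C10 breaks. C10-C3 rises to a double bond, and C10 ends as a methylene end. C3-C1 drops to a single bond. C1-N4 rises to a double bond. C6-N5 drops to a double bond. N4 and N5 carry no formal charge in the product.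

The step drawn here, read from left to right, is a [1,6] shift of hydrogen from a methyl group, cis to the dipole on the far carbon of the vinyl group, to the nitrile carbon of an N-vinyl nitrile imine, giving an azine.

This shift is one of two rival steps of this nitrile imine, and this calculation does not show it to beat the other, ring closure to a 4H-pyrazole.

That leaves me three open questions. How high is the barrier for this step? How much does that number differ from level to level? What is the energy of the product against the reactant?

The saddle point and the minima on both sides were optimised at B3LYP-D3(BJ)/def2-SVP. Every other level here is a single point on those geometries. For the energies, unless the sentence names something else, read every energy as electronic energy at B3LYP-D3(BJ)/def2-SVP in the gas phase and every barrier as measured from the reactant at its lowest located minimum.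

I begin with the level of the geometries, and the calculation gives a 19.9 kcal/mol barrier in electronic energy above the reactant at its lowest located minimum at B3LYP-D3(BJ)/def2-SVP in the gas phase. I take the single points next, one basis set after the other. The first of them yields a 21.2 kcal/mol barrier in electronic energy above the reactant at its lowest located minimum at M06-2X/6-311+G(d,p)//B3LYP-D3(BJ)/def2-SVP in the gas phase. The second yields a 22.9 kcal/mol barrier in electronic energy above the reactant at its lowest located minimum at M06-2X/def2-TZVP//B3LYP-D3(BJ)/def2-SVP in the gas phase.

Now I turn to the far end of the path, in the same order of levels. I begin with a reaction energy of -23.2 kcal/mol in electronic energy between the reactant and the product, each at its lowest located minimum at B3LYP-D3(BJ)/def2-SVP in the gas phase. Next I note a reaction energy of -29.3 kcal/mol in electronic energy between the reactant and the product, each at its lowest located minimum at M06-2X/6-311+G(d,p)//B3LYP-D3(BJ)/def2-SVP in the gas phase. I finish this end of the path with a reaction energy of -27.2 kcal/mol in electronic energy between the reactant and the product, each at its lowest located minimum at M06-2X/def2-TZVP//B3LYP-D3(BJ)/def2-SVP in the gas phase.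

Back to the saddle point, where I set each single point against the level of the geometries.

In electronic energy in the gas phase, the change from B3LYP-D3(BJ)/def2-SVP to M06-2X/6-311+G(d,p)//B3LYP-D3(BJ)/def2-SVP raises the barrier, counted from the reactant at its lowest located minimum, by 1.3 kcal/mol.

I do the same for the remaining level.

In electronic energy in the gas phase, the change from B3LYP-D3(BJ)/def2-SVP to M06-2X/def2-TZVP//B3LYP-D3(BJ)/def2-SVP raises the barrier, counted from the reactant at its lowest located minimum, by 3.0 kcal/mol.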